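Begin at the reactant end of the path, before any bond has started to change. You are looking at the whole step, with its reacting atoms labelled: `CC(=O)/[CH:3]=[CH:4]/[O:8][CH2:7][C:6]#[CH:1]>>CC(=O)[C@H:3]([CH:1]=[C:6]=[CH2:7])[CH:4]=[O:8]`. As drawn, from left to right, this step is a propargyl Claisen-type [3,3]-sigmatropic rearrangement to an allene.

What do you have on the left? One open chain, with no ring anywhere in it. Read it from the methyl end: a methyl group, a ketone carbonyl, then C3 and C4 joined by a double bond, then O8, then the methylene carbon C7, and at the far end the alkyne, with C6 triple-bonded to the terminal carbon C1.

And on the right? An isomer of that chain: every atom on the left reappears, and nothing is lost or gained. It is still open, but now it branches at C3. That carbon carries a hydrogen, the acetyl group, a formyl group made of C4 and O8, and the allene unit through C1. As drawn, C3 is a stereocentre.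

Which bonds must change to get you from one side to the other? C3-C1 forms. O8-C7 breaks. So one bond forms and one breaks, and the remaining bonds among the labelled atoms are redrawn. C3-C4 drops to a single bond. C4-O8 rises to a double bond, and these two atoms end up as the aldehyde. C7-C6 rises to a double bond. C6-C1 goes from a triple to a double bond. Then C1, C6 and C7 make up the allene.

What does this step bear at its reacting atoms? C3 bears the acetyl group and one hydrogen. C4 bears one hydrogen beside O8. C7 bears two hydrogens, C1 bears one, and C6 bears none. The acetyl group is thus the one substituent on the six labelled atoms, apart from hydrogen, and its carbonyl is drawn alike on both sides.

Between the two ends lies the saddle point, where the reacting atoms C3, C4, O8, C7, C6 and C1 form a ring of six atoms. Its shape there is s-cis: the non-reacting carbonyl group on C3 has its oxygen on the same side of its bond to C3 as the double bond C3-C4.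

Energies are electronic, at B3LYP-D3(BJ)/def2-SVP in the gas phase, counted from the minimum at the reactant end of the path; how far a bond has come means the share made of its change in Wiberg bond order between the path's two ends. 30.7 kcal/mol up to the saddle point, -17.3 kcal/mol from end to end of the path. The saddle point has C3-C1 at 2.19 Å (bond order 0.33) and O8-C7 at 1.82 Å (bond order 0.50). On the mean the two forming and breaking bonds have come 39% of their way at the saddle point; the 206 steps of its class computed alike show a median of 39%, eight of ten between 35% and 40%: this step lies at that median. Of these steps the half with a reaction energy of -23.6 kcal/mol or under has its saddle points at a median of 38%, the other half at 40%: in this class the bonds have come less far at the saddle points of the more downhill steps; this step is of the less downhill half. Three classes computed alike, in the order of their median reaction energies, each with that median and with the median of how far the bonds have come at its saddle points: 158 steps of the kind a 1,3-dipolar cycloaddition of a nitrile oxide to an alkyne: -76.0 kcal/mol, 18%; this step's own class, 206 steps: -23.6 kcal/mol, 39%; 46 steps of the kind a five-centre loss of nitrous acid from a nitroalkane: +17.8 kcal/mol, 61%. A next step of this step's class has 4 points to allow for around the class's median: eight of ten or more of its steps keep within that; less far the more downhill that next step is.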